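Student: When `C=CC[N:5]=[N+:1]=[N-:7].Clc1ccc([C:8]#[CH:2])cc1>>C=CC[n:5]1[n:1][n:7][c:8](-c2ccc(Cl)cc2)[cH:2]1` runs, how high is the barrier and what does the transition state look like?

Tutor: The forecaster thought that the two linear fragments would have to bend to close a ring. It reasoned that this bending and the loss of the triple bond would make up the cost of the step.

Let us read the drawing with that thought in mind. The step drawn here, read from left to right, is a 1,3-dipolar cycloaddition of an azide to an alkyne. Partner A is `C=CC[N:5]=[N+:1]=[N-:7]`, which bears N1, N5 and N7, and partner B is `[CH:2]#[C:8]c1ccc(Cl)cc1`, which bears C2 and C8. N5 carries the allyl group, N1 is the middle nitrogen of the azide and N7 is its terminal nitrogen. C8 carries the chlorophenyl ring, and C2 is the terminal alkyne carbon with its hydrogen. Two bonds form, N5-C2 and N7-C8, and these five atoms close into a ring. No bond breaks in the drawing.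

Now follow the forecaster a little further. The forecaster reasoned that the aryl group on C8 would spread out whatever partial charge built up there. It expected the bond at the unsubstituted end to run ahead and N7-C8 to trail. That would give a saddle point with N5-C2 noticeably shorter than N7-C8, and the forecaster guessed a value for each distance. The forecaster judged that this step would be slow at room temperature and would need heating, and it guessed a barrier to suit. The forecaster reasoned that both new bonds would still be long at the saddle point and that the alkyne would already be bent, so it concluded that the transition state would be central.

Now to the calculation, one item at a time. Start with the forming bonds: the optimised saddle point has N5-C2 measuring 2.15 Å at the transition state. The forecast of 2.18 Å for N5-C2 is 0.03 Å longer than the calculated value and counts as a hit. Turning to the other new bond, we have N7-C8 measuring 2.27 Å. The forecast of 2.33 Å for N7-C8 is 0.06 Å longer than the calculated value and counts as a hit.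

How far have these bonds come? The charges are IAO charges and the bond orders are of Wiberg's kind, in the IAO basis, at B3LYP-D3(BJ)/def2-SVP. At the saddle point the two new bonds carry an N5-C2 bond order of 0.29 at the transition state and an N7-C8 bond order of 0.26. The remaining ring bonds carry an N5-N1 bond order of 1.46, an N1-N7 bond order of 2.14 and a C2-C8 bond order of 2.49. In terms of progress, N5-C2 stands at 23% of its change in bond order, while N7-C8 stands at 20% of its change in bond order. On average the two forming bonds stand at 21% of their change in bond order. As for the course of the path, along the path the bonds change in one stage. The blind forecast that the transition state would be central does not hold: the saddle point is early.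

That leaves the energy. The setting, unless another is named: electronic energy, ωB97M-V/def2-TZVP//B3LYP-D3(BJ)/def2-SVP, the gas phase, with a barrier measured from the separated molecules. What does it cost to distort each partner into its saddle-point shape? The electronic distortion energy of partner B at B3LYP-D3(BJ)/def2-SVP in the gas phase, 9.4 kcal/mol, is smaller than that of partner A, 17.3 kcal/mol. The attraction between the distorted partners enters the balance too, and the 17.3 kcal/mol of electronic energy to distort partner A, the 9.4 kcal/mol of electronic energy to distort partner B and the electronic interaction energy of -12.6 kcal/mol between them add up to the barrier of 14.1 kcal/mol in electronic energy above the separated molecules at B3LYP-D3(BJ)/def2-SVP in the gas phase. Over the whole step the calculation reaches a reaction energy of -75.9 kcal/mol between the separate, relaxed molecules of the two sides, in electronic energy at ωB97M-V/def2-TZVP//B3LYP-D3(BJ)/def2-SVP in the gas phase. For the climb itself, the computed result is a barrier that comes to 20.0 kcal/mol above the separated molecules, in electronic energy at ωB97M-V/def2-TZVP//B3LYP-D3(BJ)/def2-SVP in the gas phase. The blind forecast of 23.5 kcal/mol for the barrier in electronic energy above the separated molecules at ωB97M-V/def2-TZVP//B3LYP-D3(BJ)/def2-SVP in the gas phase lies 3.5 kcal/mol over the calculated value.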